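A: Here are the drawn structures: `COc1ccc([C@@H](C)N(Cc2cc3c([nH:7][c:9]2=[O:3])ccc(C)c3)Cc2ccc(cc2)C(C)(C)C)cc1.C[OH:6]>>c1cc2c(cc1C)cc(CN(Cc1ccc(cc1)C(C)(C)C)[C@H](C)c1ccc(OC)cc1)[c:9]([n:7]2)[OH:3].C[OH:6]`. The substrate has H7 on the ring nitrogen N7, and C9 next to it carries O3 as a carbonyl group. The ring carbon beside C9 carries a methylene group joined to a tertiary amine. The methanol has H6 on O6.

B: And on the right?

A: On the right the former H7 is bonded to O6 and the former H6 to O3, and N7 has lost its hydrogen. C9-O3 is drawn as a double bond on the left and as a single bond on the right.

B: Which bonds must change, then?

A: O3-H6 and H7-O6 form, while N7-H7 and H6-O6 break.

B: Name the step.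

A: What happens here is a proton shift from a nitrogen to the oxygen of the carbonyl group beside it, with methanol carrying the proton.

B: What would a forecast from the structures alone say about the barrier?

A: The forecaster was shown the drawings, the changing bonds, the method and what was asked, and no number. The forecaster pictured the methanol as a bridge between N7 and O3. The forecaster reasoned that this bridge would spare the cost of a direct shift. The forecaster argued that the barrier would have to pay for breaking two strong links and for partly disturbing the amide. The forecaster concluded with a figure for the barrier.

B: What would it say on the lengths at the transition state?

A: The forecaster expected both protons in flight there. The forecaster judged the carbonyl oxygen to be the stronger base. The forecaster expected nearly synchronous motion, with H6 slightly in front. The forecaster assumed that a nitrogen-hydrogen bond at a comparable degree of transfer would be a little longer than H6-O6. The forecaster concluded with one figure for N7-H7 and one for H6-O6.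

B: What stands behind the numbers?

A: The origin of energies and geometries is the neural network potential OrbMol v2. The potential approximates ωB97M-V/def2-TZVPD. The electronic energies were corrected by a small network trained on similar steps at the potential's target DFT level. Gas-phase electronic energy is meant, measured from the partners' complex.

B: How do the two sides compare in energy?

A: The energies begin with an energy change of 4.6 kcal/mol from start to end of the path, where the products stay together as one complex.

B: What is the barrier?

A: The calculation arrives at a 16.3 kcal/mol barrier. The blind forecast of 15.0 kcal/mol for the barrier turned out 1.3 kcal/mol too low. The barrier counts from one arrangement and conformer of the partners, and a lower one is not ruled out.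

B: Take the bonds that form.

A: O3-H6 in the transition state, 1.19 Å, is shorter than H7-O6, 1.23 Å. Next to these stand O3-H6 measuring 0.99 Å at the end of the path and H7-O6 measuring 0.98 Å at the product end of the path.

B: How do the bond orders look?

A: Bond orders are of Wiberg's kind, taken from GFN2-xTB. For the bonds that form, the saddle point has O3-H6 with a bond order of 0.45 at the saddle and H7-O6 with a bond order of 0.43. For the bonds that break, it has N7-H7 with a bond order of 0.45 and H6-O6 with a bond order of 0.38. The carbonyl group shows C9-O3 with a bond order of 1.31.

B: How long is N7-H7 in the two pictures?

A: The computed structures set N7-H7 measuring 1.02 Å at the reactant end of the path beside an N7-H7 separation of 1.26 Å at the saddle. The forecast of 1.27 Å for N7-H7 proved 0.01 Å too long.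

B: Now the same question for H6-O6.

A: Here the optimised structures have an H6-O6 separation of 0.98 Å at the path's reactant end and H6-O6 measuring 1.25 Å at the saddle point. The guess of 1.20 Å for H6-O6 was 0.05 Å too short. Electronic energies contain no zero-point energy, and a hydrogen moves in this step.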